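Student: What happens to the barrier of this formyl shift when the hydrogen on the nitrogen is replaced by a hydroxy group?

Tutor: Start with the drawn structures. The hydroxy member is `C=[C:2]([CH:7]=O)/[C:9](C)=[N:3]/O` and it goes to `C=[C:2]=[C:9](C)[N:3](O)[CH:7]=O`; the hydrogen member is `[H]/[N:3]=[C:9](\C)[C:2](=C)[CH:7]=O` and it goes to `C=[C:2]=[C:9](C)[NH:3][CH:7]=O`. In each, the formyl carbon C7 sits on C2, C2 is joined to C9, and C9 carries a methyl group and is doubly bonded to N3. The step is this: C7-N3 forms and C2-C7 breaks. The reacting atoms C7, C2, C9 and N3 make a ring of four atoms at the transition state. The group that varies stands on N3 itself, an atom that receives a new bond.

From the structures alone, the forecaster pictured N3 offering its lone pair to the carbonyl carbon. It reasoned that a hydroxy group would pull electron density away from that lone pair. The forecaster also expected repulsion between the lone pairs of the hydroxy oxygen and the formyl oxygen in so compact a ring, and it thought that the amide-type bonding of the product would be weakened. It therefore expected the hydrogen member to reach its transition state more easily, with a moderate gap between the two.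

A word on conventions before any energy: energies are given in electronic energy at ωB97M-V/def2-TZVP//B3LYP-D3(BJ)/def2-SVP in the gas phase, unless something else is named, and a barrier is counted from the minimum at the reactant end of the path. On which member comes out below the other, the blind forecast that the hydrogen member would have the lower barrier holds: the barrier in electronic energy above the minimum at the reactant end of the path at ωB97M-V/def2-TZVP//B3LYP-D3(BJ)/def2-SVP in the gas phase for the hydroxy member, 57.5 kcal/mol, is higher than that for the hydrogen member, 51.3 kcal/mol. Put as one difference, the barrier in electronic energy above the minimum at the reactant end of the path at ωB97M-V/def2-TZVP//B3LYP-D3(BJ)/def2-SVP in the gas phase of the hydroxy member lies 6.2 kcal/mol above that of the hydrogen member.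

Now look at each transition state, beginning with the bond to the substituted atom. For what follows, the charges are IAO charges and the bond orders are of Wiberg's kind, in the IAO basis, at B3LYP-D3(BJ)/def2-SVP. In the calculation, at the transition state of the hydroxy member, C2-C7 is less advanced than C7-N3, and at the transition state of the hydrogen member, C2-C7 is less advanced than C7-N3. Beyond that, the two members are about the same in the mean share of their change in bond order that the two forming and breaking bonds have made and the synchronicity, all at the transition state.

The charges come next, starting at N3, where the varied group stands: the charge on N3 at the transition state of the hydrogen member, -0.26 e, is more negative than that at the transition state of the hydroxy member, 0.08 e. At the migrating carbon, the charge on C7 at the transition state of the hydroxy member, 0.24 e, is more negative than that at the transition state of the hydrogen member, 0.27 e. The other carbon end, C2, carries -0.12 e on C2 at the transition state of the hydroxy member and -0.14 e on C2 at the transition state of the hydrogen member.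

As for where the step ends, the reaction energy in electronic energy between the minima at the two ends of the path at ωB97M-V/def2-TZVP//B3LYP-D3(BJ)/def2-SVP in the gas phase for the hydrogen member, 6.5 kcal/mol, is lower than that for the hydroxy member, 16.4 kcal/mol.

That leaves the size of the separation: the blind forecast of 3.0 kcal/mol for the gap by which the hydrogen member would lie below the other, both barriers taken in electronic energy above the minimum at the reactant end of the path at ωB97M-V/def2-TZVP//B3LYP-D3(BJ)/def2-SVP in the gas phase, came out 3.2 kcal/mol too small.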